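`[H]/N=[C:3](/C)[O:4][CH2:8][CH:6]=C`

The ring of four reacting atoms at the saddle point, C3, O4, C8 and C6, is where the bonds change in the step `[H]/N=[C:3](/C)[O:4][CH2:8][CH:6]=C>>[O:4]=[CH2:8].[H]/N=[C:3](/C)[CH:6]=C`. In this step, as in every member of its class, a carbon-carbon bond forms, a carbon-carbon bond breaks, a carbon-oxygen bond breaks and a carbon-oxygen single bond becomes a double bond; the members are steps that start from one molecule, all from two public data sets and recomputed here. The sorting looks at the changing bonds and at which of them share an atom, at nothing beyond in the molecule; the members hold up to 10 non-hydrogen atoms. The reactant is allyl acetimidate. Its carbon C3 is double-bonded to a nitrogen that bears one hydrogen, and it also carries a methyl group and the oxygen O4. O4 links C3 to C8, a methylene carbon. C8 is bonded to C6, a carbon with one hydrogen, and C6 is double-bonded to a terminal methylene group. Along the chain, O4 and C8 stand between C3 and C6, which share no bond in the reactant. The new bond C3-C6 forms between the imine carbon and the alkene carbon C6. C8-C6 breaks, C3-O4 breaks, and C8-O4 rises to a double bond. The products are formaldehyde, made of the O4 and C8 unit, and the imine of methyl vinyl ketone, in which C3 now bears a vinyl group whose inner carbon is C6. One level throughout, B3LYP-D3(BJ)/def2-SVP, geometries and harmonic frequencies included; 298.15 K, an ideal gas at 1 atm; in this class one molecule passes through the saddle point; each barrier is taken from the minimum at the reactant end of the path. The Gibbs free energy of activation is the electronic barrier plus the changes in zero-point energy and thermal enthalpy, plus the entropy term, which is minus the temperature times the change in entropy. This step has an electronic barrier of 90.4 kcal/mol; in free energy it stands at 87.1 kcal/mol: a correction of -3.3 kcal/mol. The class is counted over 101 steps: their median correction is -2.6 kcal/mol, and four in five of them fall between -4.7 kcal/mol and -1.3 kcal/mol; the step told here lies inside that range. Taking 2.6 kcal/mol off the electronic barrier of each of these steps gave the one in free energy to within 2.1 kcal/mol in at least four cases in five: the margin to keep. 90.4 kcal/mol less 2.6 kcal/mol leaves 87.8 kcal/mol; computed: 87.1 kcal/mol; the gap, 0.7 kcal/mol, lies inside the margin.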